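What happens in this step, and how high is its barrier? Start from the drawing: `C[C:4]#[C:9]C.C[B:1](Br)[Br:8]>>C/[C:4](=[C:9](\C)[Br:8])[B:1](C)Br`. The alkyne `C[C:4]#[C:9]C` carries one methyl group on C4 and one on C9, and these two carbons hold nothing else beyond the triple bond between them. The boron partner `C[B:1](Br)[Br:8]` has three groups on B1: a methyl group, the bromine Br8 and a second bromine. The step drawn here, read from left to right, is a haloboration of an alkyne, boron and the halogen adding to one side over four centres. Across the arrow, C4-B1 forms between the alkyne carbon C4 and boron. B1-Br8 breaks, and C9-Br8 forms, which places Br8 on the other alkyne carbon. C4-C9, a triple bond on the left, stands as a double bond on the right. In the product `C[B:1](Br)/[C:4](C)=[C:9](/C)[Br:8]`, C4 now bears boron beside its methyl group, and C9 now bears bromine beside its methyl group. B3LYP-D3(BJ)/def2-SVP for energies, geometries and harmonic frequencies alike, ideal gases at 298.15 K and 1 atm each; in this class two molecules meet at the saddle point, and barriers count from the separated molecules. A Gibbs free energy of activation adds to the electronic barrier the changes in zero-point energy, thermal enthalpy and, times minus the temperature, entropy. The electronic barrier of this step, 6.1 kcal/mol, becomes 21.0 kcal/mol in free energy: the correction amounts to +14.9 kcal/mol. Two molecules become one unit at the saddle point, so free motion turns into vibration: the entropy term alone comes to +14.5 kcal/mol. +12.3 kcal/mol is the median correction over 59 of the class's steps, and +10.4 kcal/mol to +13.9 kcal/mol holds four in five of them; the step told here lies over that range. With 12.3 kcal/mol added, the electronic barrier met the barrier in free energy within 1.9 kcal/mol in at least four of five counted steps; the same serves for a further step of the class. Tried on this step: 6.1 kcal/mol and 12.3 kcal/mol add up to 18.4 kcal/mol; the calculation gives 21.0 kcal/mol: 2.6 kcal/mol off, outside the margin.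

How often such an estimate holds was counted on some computed cases of the class; for further cases it may hold less often.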